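How far apart are the two computed barriers of `C[NH:8][NH:6][CH2:3][C:5](C)(C)C>>C/[N:8]=[NH+:6]\[CH2-:3].C[CH:5](C)C`, and what allowance does a next step of its kind need?

Here C5-H8 has to be made, while C5-C3 and N8-H8 have to be broken. A carbon-hydrogen bond forms, a carbon-carbon bond breaks, a hydrogen-nitrogen bond breaks and a nitrogen-nitrogen single bond becomes a double bond: this pattern the step shares with the other members of its class, steps that start from one molecule, all from a public data set, all recomputed alike. In the steps of one class the same bonds change and the same ones share an atom; the members have at most 10 non-hydrogen atoms.

The reactant is an open-chain hydrazine. N8 carries a methyl group and H8, and it is joined to N6, which carries its own hydrogen and C3. C3 is a methylene carbon joined to C5, a quaternary carbon with three methyl groups. The step cuts this chain at C5-C3 and carries H8 across from N8 to C5. At the saddle point the reacting atoms H8, N8, N6, C3 and C5 form a ring of five atoms. One product is isobutane, in which C5 bears three methyl groups and the new bond to the former H8. The other is a molecule drawn with N6-N8 as a double bond: N8 bears the methyl group, N6 bears its hydrogen and a formal positive charge, and C3, a methylene end, bears a formal negative charge.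

Electronic energies in the gas phase, barriers from the minimum at the reactant end of the path; both levels on geometries from B3LYP-D3(BJ)/def2-SVP. +8.7 kcal/mol: by so much this step's barrier moves from B3LYP-D3(BJ)/def2-SVP, 73.7 kcal/mol, to ωB97M-V/def2-TZVP, 82.4 kcal/mol. For that change the class's median is +7.3 kcal/mol over 57 steps computed alike; eight of ten lie between +5.9 kcal/mol and +8.8 kcal/mol; this step lies inside that span. A next step of this class computed alike: its barrier at B3LYP-D3(BJ)/def2-SVP plus the class's median, give or take 1.5 kcal/mol, is what to expect at ωB97M-V/def2-TZVP: it held in eight of ten or more of these steps. Taken as it is, this step's barrier at B3LYP-D3(BJ)/def2-SVP misses the one at ωB97M-V/def2-TZVP by 8.7 kcal/mol; with the median added it reads 81.0 kcal/mol and misses by 1.4 kcal/mol: within the allowance. This step belongs to the 57 steps counted.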